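Which bonds change in the step `C[C:2](N[N:1](C)[CH:4]=O)=[O:6]>>C[C:2]1([O:6][CH:4]=O)N[N:1]1C`, and what correction does its barrier carry? The reactant is a chain of two nitrogens with a carbonyl group at each end: N1 bears a methyl group and the formyl group of C4, and its neighbour nitrogen bears one hydrogen and an acetyl group, whose carbonyl carbon is C2 and whose carbonyl oxygen is O6. A carbon-nitrogen bond forms, a carbon-oxygen bond forms, a carbon-nitrogen bond breaks and a carbon-oxygen double bond becomes a single bond: this pattern the step shares with the other members of its class, steps that start from one molecule, all from two public data sets, all recomputed at one level. The sorting looks at the changing bonds and at which of them share an atom, at nothing beyond in the molecule; the members hold up to 9 non-hydrogen atoms. C2 has three neighbours as drawn: its methyl group, O6 and the neighbour nitrogen. C4 bears one hydrogen and an unlabelled carbonyl oxygen besides N1. N1-C4 breaks. N1-C2 forms, and C2-O6 drops to a single bond. C4-O6 forms. At the saddle point the reacting atoms N1, C2, O6 and C4 form a ring of four atoms. What is new in the product is a ring of three atoms, made up of C2, N1 and the neighbour nitrogen, and a formate ester: C2 bears O6, and O6 bears the formyl carbon C4. One level throughout, B3LYP-D3(BJ)/def2-SVP, gas phase, geometries and harmonic frequencies included; in this class one molecule passes through the saddle point; each barrier is taken from the minimum at the reactant end of the path. Zero-point energy is what a molecule's vibrations keep at absolute zero; a barrier takes in its change from starting point to saddle point. In electronic energy the barrier is 71.3 kcal/mol, with zero-point energy 70.1 kcal/mol: this step's correction comes to -1.2 kcal/mol. Four in five of 104 counted steps of the class show a correction from -3.2 kcal/mol to -0.8 kcal/mol, median -1.8 kcal/mol; this step's correction lies inside that range. Taking 1.8 kcal/mol off the electronic barrier of each of these steps gave the one with zero-point energy to within 1.4 kcal/mol in at least four cases in five: the margin to keep. Applied here the rule yields 69.5 kcal/mol, the calculation 70.1 kcal/mol; that leaves 0.6 kcal/mol, which is inside the margin.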